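How high is the barrier for this ring to lose carbon dioxide, and which number should I quote?

Let us begin with the drawing: `CC(=O)OCc1cccc(-[c:1]2[n:3][s:7][c:2](=O)[o:4]2)c1>>CC(=O)OCc1cccc([C:1]#[N+:3][S-:7])c1.O=[C:2]=[O:4]`. C1 carries the benzene ring, and that benzene ring carries a methylene arm ending in the ester group. N3 sits next to C1, and C2 carries the carbonyl oxygen and stands between S7 and O4. The heterocycle of the reactant has five atoms. Two bonds break, C1-O4 and S7-C2, while C2-O4 rises to a double bond and C1-N3 to a triple bond. C2 leaves with its two oxygens as carbon dioxide, while C1, N3 and S7 remain on the benzene ring as a chain.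

The step drawn here, read from left to right, is a loss of carbon dioxide from a 1,3,4-oxathiazol-2-one to a nitrile sulfide.

The forecaster reasoned that both ring bonds would break at once. It expected the aryl group on C1 to stabilise the transition state a little. It thought that a five-membered ring splitting this way would need heating. The forecaster reasoned that forming carbon dioxide would pay well and that the nitrile sulfide would be a high-energy dipole. It expected the electronic energy to end uphill.

To put a number on the climb, we first fix the terms: unless something else is named, an energy here is an electronic energy at ωB97M-V/def2-TZVP on geometries from B3LYP-D3(BJ)/def2-SVP in the gas phase, and a barrier is counted from the reactant at its lowest located minimum. On that footing, the saddle point of this step stands at a 41.7 kcal/mol barrier in electronic energy above the reactant at its lowest located minimum at ωB97M-V/def2-TZVP//B3LYP-D3(BJ)/def2-SVP in the gas phase. The blind forecast of 33.0 kcal/mol for the barrier in electronic energy above the reactant at its lowest located minimum at ωB97M-V/def2-TZVP//B3LYP-D3(BJ)/def2-SVP in the gas phase came out 8.7 kcal/mol too low.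

Now take the same saddle point through the other kinds of energy. With the zero-point term in place, the step has a 39.6 kcal/mol barrier in electronic energy with zero-point energy above the reactant at its lowest located minimum at ωB97M-V/def2-TZVP//B3LYP-D3(BJ)/def2-SVP in the gas phase. For enthalpy there is a 40.1 kcal/mol barrier in enthalpy above the reactant at its lowest located minimum at ωB97M-V/def2-TZVP//B3LYP-D3(BJ)/def2-SVP in the gas phase. The harmonic free energy shows a 38.5 kcal/mol barrier in free energy (harmonic, 1 atm) above the reactant at its lowest located minimum at ωB97M-V/def2-TZVP//B3LYP-D3(BJ)/def2-SVP in the gas phase. Treating the low modes after Grimme, the step has a 38.8 kcal/mol barrier in free energy (low modes after Grimme, 1 atm) above the reactant at its lowest located minimum at ωB97M-V/def2-TZVP//B3LYP-D3(BJ)/def2-SVP in the gas phase. The standard state of a free energy says which reference pressure or concentration its value belongs to, and for a dissolved species that reference is a fixed concentration. On the molar reference, the harmonic treatment gives a 38.5 kcal/mol barrier in free energy (harmonic, 1 M) above the reactant at its lowest located minimum at ωB97M-V/def2-TZVP//B3LYP-D3(BJ)/def2-SVP in the gas phase.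

Next, hold the structures and vary the level. Keeping the structures of the saddle point and of the minima on both sides as B3LYP-D3(BJ)/def2-SVP gave them, the barrier in electronic energy above the reactant at its lowest located minimum in the gas phase is 34.0 kcal/mol at B3LYP-D3(BJ)/def2-SVP, 34.6 kcal/mol at B3LYP/6-31G(d), 34.4 kcal/mol at B3LYP-D3(BJ)/6-31G(d), 41.0 kcal/mol at PBE0-D3(BJ)/def2-TZVP and 41.7 kcal/mol at ωB97M-V/def2-TZVP. Going from B3LYP-D3(BJ)/def2-SVP to PBE0-D3(BJ)/def2-TZVP//B3LYP-D3(BJ)/def2-SVP, in electronic energy in the gas phase, raises the barrier, counted from the reactant at its lowest located minimum, by 7.0 kcal/mol.

Last comes the surrounding medium. Going from the gas phase to the SMD (solvation model based on density) continuum model of acetonitrile at B3LYP-D3(BJ)/def2-SVP, in electronic energy, lowers the barrier, counted from the reactant at its lowest located minimum, by 1.5 kcal/mol.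

Now for where the step leads. The path shows a 17.5 kcal/mol reaction energy in electronic energy between the minima at the two ends of the path at ωB97M-V/def2-TZVP//B3LYP-D3(BJ)/def2-SVP in the gas phase. The products give a 21.9 kcal/mol reaction energy in electronic energy between the separate, relaxed molecules of the two sides at ωB97M-V/def2-TZVP//B3LYP-D3(BJ)/def2-SVP in the gas phase. The blind forecast of 8.0 kcal/mol for the reaction energy in electronic energy between the separate, relaxed molecules of the two sides at ωB97M-V/def2-TZVP//B3LYP-D3(BJ)/def2-SVP in the gas phase came out 13.9 kcal/mol too low.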